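How high is the barrier for `N#C[C:8]1=[CH:7][C@@H:3]2[CH:4]=[CH:10][C@@:6]1(Cl)[CH2:1][CH2:5]2>>N#C[c:8]1[c:6](Cl)[cH:10][cH:4][cH:3][cH:7]1.[CH2:5]=[CH2:1]`, and what does its transition state look like?

On seeing these structures the forecaster thought that the six-membered ring would become a benzene ring and that ethylene would leave in one cyclic event. The step drawn here, read from left to right, is a retro-Diels-Alder loss of an alkene from a bicyclooctadiene to an arene.

Before we hear the rest of that reasoning, read the drawing with me, because everything else hangs on it. The cage has two bridgeheads, C6 and C3. C6 carries the chlorine and is bonded to C8, which carries the cyano group. C3 carries only hydrogen. A saturated bridge runs from C6 through C1 and C5 to C3, and the ring holds two drawn double bonds, C7-C8 and C10-C4. The two bonds that break are C6-C1 and C3-C5. C5-C1 rises to a double bond, and those two carbons leave as `C=C`. The six ring atoms stay behind as `N#Cc1ccccc1Cl`.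

Now back to the forecaster. The forecaster reasoned that the pull toward the products would be very strong. It reasoned that the benzene ring and the new double bond of ethylene would outweigh the two single bonds given up. With so strong a pull the forecaster expected an early transition state. The forecaster argued that the chlorine lone pairs and the cyano group should ease partial radical or positive character at C6 as C6-C1 loosens, but it was probably mistaken about the cyano group, which would destabilise a positive charge and sits on C8, where a radical at C6 does not spread. It expected C6-C1 to be the longer bond at the saddle point, while it expected C3-C5 to stretch less. The forecaster argued that two single bonds would have to stretch at once in a rigid frame before the benzene ring paid anything back. It thought the two substituents should trim the barrier slightly.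

Now let us walk through the calculation, one item at a time, and begin with the two bonds that break. In `N#C[C:8]1=[CH:7][C@@H:3]2[CH:4]=[CH:10][C@@:6]1(Cl)[CH2:1][CH2:5]2` the calculation has a C6-C1 distance of 1.57 Å at the reactant end of the path and a C3-C5 distance of 1.57 Å. The optimised saddle point shows a C6-C1 distance of 2.09 Å at the transition state, and the forecast of 2.32 Å for C6-C1 turned out 0.23 Å too long. On the other bridgehead the structure has a C3-C5 distance of 2.11 Å, and the forecast of 2.18 Å for C3-C5 turned out 0.07 Å too long, which counts as a hit. Set side by side, C6-C1 at the transition state, 2.09 Å, and C3-C5, 2.11 Å, are about the same.

Distances are only one way of asking how far a bond has travelled, so we need a second measure. For that, by bond order is meant the Wiberg bond order in the IAO basis, by charge the IAO charge, at B3LYP-D3(BJ)/def2-SVP. Looking at the same two bonds again, the bond order of C6-C1 at the transition state, 0.47, and that of C3-C5, 0.46, are about the same. C6-C1 has made 51% of its change in bond order at the transition state, and C3-C5 has made 51% of its change in bond order. On average the two breaking bonds stand at 51% of their change in bond order. Concerning the place of the saddle point along the path, the blind forecast that the transition state would be early does not hold: the saddle point is central. Along the path C3-C5 and C6-C1 change together, and the structure has a synchronicity of 0.99 at the transition state. The path has a single stage.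

Next, look at the rest of the molecule at that same point. Around the ring, the bonds next to C6 show a C6-C10 bond order of 1.19 at the transition state and a C6-C8 bond order of 1.13. Those next to C3 show a C4-C3 bond order of 1.20 and a C3-C7 bond order of 1.22. The two bonds drawn double in the reactant stand at a C10-C4 bond order of 1.67 and a C7-C8 bond order of 1.56. In the bridge itself we find a C5-C1 bond order of 1.42. The two bridge carbons start with a charge of -0.24 e on C1 at the reactant end of the path and a charge of -0.23 e on C5. At the saddle point they carry a charge of -0.27 e on C1 at the transition state and a charge of -0.26 e on C5.

That leaves the first half of your question, the energy. Here the level is ωB97M-V/def2-TZVP//B3LYP-D3(BJ)/def2-SVP in the gas phase, energies are told in electronic energy and a barrier is measured from the minimum at the reactant end of the path, save where something else is named. For the climb from `N#CC1=C[C@@H]2C=C[C@@]1(Cl)CC2` to the saddle point, the calculation arrives at a barrier that comes to 36.1 kcal/mol in electronic energy above the minimum at the reactant end of the path at ωB97M-V/def2-TZVP//B3LYP-D3(BJ)/def2-SVP in the gas phase. The blind forecast of 38.0 kcal/mol for the barrier in electronic energy above the minimum at the reactant end of the path at ωB97M-V/def2-TZVP//B3LYP-D3(BJ)/def2-SVP in the gas phase turned out 1.9 kcal/mol too high, which counts as a hit.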